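`O[CH:7]=[O:3].C/[N:8]=[CH:2]\N`

What sits at the reacting atoms as drawn? C7 in `[O:3]=[CH:7]O`, formic acid, carries a hydroxyl group and one hydrogen besides its double bond to O3. C2 in `C/[N:8]=[CH:2]\N`, an amidine, carries an amino group and one hydrogen besides its double bond to N8, and N8 carries a methyl group. The whole step is drawn as `O[CH:7]=[O:3].C/[N:8]=[CH:2]\N>>C[N:8]1[C@@H:7](O)[O:3][C@@H:2]1N`. This step is classed by the bonds that change in it: a carbon-nitrogen bond forms, a carbon-oxygen bond forms, a carbon-nitrogen double bond becomes a single bond and a carbon-oxygen double bond becomes a single bond; the other members are steps that start from two molecules, taken from a public data set and computed anew, that share this pattern. The sorting looks at the changing bonds and at which of them share an atom, at nothing beyond in the molecules; the members hold up to 9 non-hydrogen atoms.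

Which atoms join? N8, the imine nitrogen of the amidine, meets C7, the carbonyl carbon of the acid, and N8-C7 forms. O3, the carbonyl oxygen, meets C2, the amidine carbon, and C2-O3 forms. C7-O3 drops to a single bond, and C2-N8 drops to a single bond.

How do the reacting atoms stand at the saddle point? They form a ring of four atoms there.

What is new in the product? It is a four-membered ring of N8, C7, O3 and C2, in which O3 bridges the two carbons and N8 is an amine nitrogen with three single bonds. C7 and C2 are now saturated stereocentres, one bearing the hydroxyl group and the other the amino group.

Counted from the separated molecules: electronic energies, gas phase, geometries from B3LYP-D3(BJ)/def2-SVP throughout. 33.4 kcal/mol at M06-2X/def2-TZVP, 32.3 kcal/mol at ωB97M-V/def2-TZVP: this step's barrier moves by -1.1 kcal/mol between the two. Among the 88 steps of its class computed alike the median move is -1.5 kcal/mol; between -2.3 kcal/mol and -0.9 kcal/mol lie eight of ten: this step lies inside that span. The barrier at ωB97M-V/def2-TZVP of a next step computed alike is estimated by its barrier at M06-2X/def2-TZVP with the class's median added, give or take 0.8 kcal/mol: the sum lay that near in eight of ten or more of the steps counted. 1.1 kcal/mol is this step's miss with nothing added, 0.4 kcal/mol its miss with the median added (33.4 kcal/mol gives 31.9 kcal/mol, against 32.3 kcal/mol at ωB97M-V/def2-TZVP); the second is within the allowance. The 88 steps counted include this step.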